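`C/[N+:7]([CH2-:6])=[CH:8]\C#N.C[CH:9]=[CH2:2]>>C[N:7]1[CH2:6][CH2:2][C@H:9](C)[C@@H:8]1C#N`

`C/[N+:7]([CH2-:6])=[CH:8]\C#N.N#CC[CH:9]=[CH2:2]>>C[N:7]1[CH2:6][CH2:2][C@@H:9](CC#N)[C@H:8]1C#N`

One class holds both reactions shown: taken from left to right as drawn, either one is a 1,3-dipolar cycloaddition of an azomethine ylide to an alkene.

Both reactions start from the same azomethine ylide. In it N7 carries the positive charge and is bonded to C6, a methylene end with the negative charge, and to C8, which bears a cyano group. Each left-hand side is two separate molecules, and the second one is an alkene with the C9-C2 double bond, C2 being its methylene end. Each right-hand side is one neutral molecule with a five-membered ring holding one nitrogen. That ring runs N7, C6, C2, C9, C8 and back to N7. Two bonds form: C8-C9 and C6-C2. C9-C2 drops to a single bond. The double bond from the ylide's nitrogen to its cyano-bearing carbon is gone, and so are both formal charges. The one group that is changed stands on C9: a methyl group in the methyl member, a cyanomethyl group in the cyanomethyl member. On each side it sits directly on an atom whose bonds change: on the left on an alkene carbon, on the right on a ring carbon bonded to C8 and C2. The cyano group of the cyanomethyl member stands one carbon away from C9, and its own bonds stay as drawn.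

What is compared throughout is the electronic reaction energy in the gas phase; structures are not part of the comparison: reactants and products are those optimised at B3LYP-D3(BJ)/def2-SVP for both levels; reaction energies are ranked with their signs, the more negative being the lower, and not ranked at 1.0 kcal/mol or less apart; a reaction energy is, for both members, the difference between the separate, relaxed molecules of the two sides, left-hand side subtracted from right-hand side.

The methyl member's reaction energy at B3LYP-D3(BJ)/def2-SVP amounts to -56.8 kcal/mol, the cyanomethyl member's to -58.6 kcal/mol: the cyanomethyl member is lower in reaction energy by 1.8 kcal/mol.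

The reaction energies at B3LYP-D3(BJ)/def2-TZVP are -50.2 kcal/mol (the methyl member) and -52.4 kcal/mol (the cyanomethyl member): the cyanomethyl member is lower in reaction energy by 2.2 kcal/mol.

Subtracting the methyl member's reaction energy from the cyanomethyl member's gives the energy of a formal exchange: the cyanomethyl member's reaction forwards, the methyl member's backwards.

On going from B3LYP-D3(BJ)/def2-SVP to B3LYP-D3(BJ)/def2-TZVP the reaction energy of the methyl member shifts by +6.6 kcal/mol, the one of the cyanomethyl member by +6.2 kcal/mol: the difference goes from -1.8 kcal/mol to -2.2 kcal/mol, a change of 0.4 kcal/mol.

From 354 reactions of this class 381 pairs were formed and counted: 0.5 kcal/mol is the median size of a difference's change, 6.7 kcal/mol that of a reaction energy's shift; in eight pairs out of ten the change is 1.1 kcal/mol or less; ranking is possible at B3LYP-D3(BJ)/def2-SVP for 298 pairs: at B3LYP-D3(BJ)/def2-TZVP the ranking comes out the same in 260, opposite in none, too close to call in 38; that count includes this pair.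

Looking ahead to the next pair of this class, no correction is applied: the difference at B3LYP-D3(BJ)/def2-SVP is taken over at B3LYP-D3(BJ)/def2-TZVP, and eight times out of ten that misses by 1.1 kcal/mol or less; the ranking is kept in 260 of 298 ranked pairs; one reaction energy alone shifts by 6.7 kcal/mol in the median, at least double the 0.5 kcal/mol of a difference; whether either level is right in itself, these counts do not say.

This pair: a change of 0.4 kcal/mol in the difference, within the 1.1 kcal/mol that covers eight pairs in ten; the cyanomethyl member stays the lower member, at B3LYP-D3(BJ)/def2-SVP and at B3LYP-D3(BJ)/def2-TZVP.

How often such an estimate holds was counted on some computed cases of the class; for further cases it may hold less often.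

On the same geometries the more reliable ωB97M-V/def2-TZVP gives reaction energies of -63.6 kcal/mol for the methyl member and -65.7 kcal/mol for the cyanomethyl member.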